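Begin at the reactant end of the path, before any bond has started to change, with two partners in front of you. The whole step as drawn is `C[N:8]=[C:9]=[N:5]c1ccco1.C[C:2](=[O:6])[OH:4]>>C/[N:8]=[C:9](/[NH:5]c1ccco1)[O:6][C:2](C)=[O:4]`. As drawn, from left to right, this step is an addition of a carboxylic acid to a carbodiimide over a ring of six, giving the O-acylisourea.

What exactly are you looking at? On the left stands the carbodiimide, `C[N:8]=[C:9]=[N:5]c1ccco1`: a chain of three atoms, N8, C9 and N5, with C9 in the middle and a double bond to each nitrogen. On the right stands the acid, `C[C:2](=[O:6])[OH:4]`, which is acetic acid. Its carbon C2 has a double bond to O6 and a single bond to O4, and O4 carries H4.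

What sits on the reacting atoms? C9 has no neighbours beyond its two nitrogens. N8 carries a methyl group. N5 carries a furan ring, joined through the ring carbon next to the ring oxygen. That ring has five atoms, four carbons and one oxygen. C2 carries the second methyl group of the system, and that group stands directly beside the two oxygens.

Where do the partners touch? At two places: O6 meets C9, and H4 passes from O4 to N5. Two bonds form and one breaks. N5-H4 forms, and the nitrogen bearing the furan ring now bears a hydrogen as well. C9-O6 forms, and the oxygen that entered as the carbonyl oxygen of the acid becomes the link to the carbodiimide carbon. O4-H4 breaks.

Now watch the two oxygens, because they trade roles. O6-C2 drops to a single bond, and O6 bridges C2 and C9. C2-O4 rises to a double bond, and O4 is the new carbonyl oxygen. On the other side of C9, N5-C9 drops to a single bond.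

What do you have at the product end? The structure is `C/[N:8]=[C:9](/[NH:5]c1ccco1)[O:6][C:2](C)=[O:4]`. C9 now has three neighbours: N8, N5 and O6. The methyl group stays on N8, the furan ring stays on N5, and the other methyl group stays on C2.

How far a bond has come means the share that it has made of its change in Wiberg bond order between the path's two ends; energies are electronic, at B3LYP-D3(BJ)/def2-SVP, in the gas phase, counted from the complex of the two partners. 18.1 kcal/mol is the barrier, -1.0 kcal/mol the reaction energy. The saddle point in numbers: N5-H4 1.21 Å (bond order 0.50), C9-O6 1.98 Å (bond order 0.31) and O4-H4 1.28 Å (bond order 0.36). There the three forming and breaking bonds have come 47% of their way on the mean; in its class, 47 steps computed alike, the median is 48% and eight of ten lie between 43% and 51%: this step lies inside that span. These steps split at their median reaction energy, -5.9 kcal/mol: the more downhill half has its saddle points at a median of 47%, the other half at 50%: in this class the bonds have come less far at the saddle points of the more downhill steps; this step is of the less downhill half. Three classes computed alike, in the order of their median reaction energies, each with that median and with the median of how far the bonds have come at its saddle points: a 1,3-dipolar cycloaddition of a nitrile ylide to an alkene, 171 steps: -61.9 kcal/mol, 23%; a 1,3-dipolar cycloaddition of a diazo compound to a carbonyl group, 71 steps: -10.6 kcal/mol, 42%; this step's class, 47 steps: -5.9 kcal/mol, 48%. A next step of this step's class has 5 points to allow for around the class's median: eight of ten or more of its steps keep within that; less far the more downhill that next step is. At the more reliable ωB97M-V/def2-TZVP the median reaction energy for the 1,3-dipolar cycloaddition of a nitrile ylide to an alkene would be about -70 kcal/mol in place of -61.9 kcal/mol.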